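In `CCO[C@H:4]1[O:9][O:7][O:3][C@@H:1]1C>>C/[CH:1]=[O+:3]\[O-:7].CCO[CH:4]=[O:9]`, the bonds to be broken are C1-C4 and O7-O9. As drawn, from left to right, this step is a cycloreversion of a primary ozonide to a carbonyl oxide and a carbonyl compound. The reactant is a five-membered ring of two carbons and three oxygens, with O3, O7 and O9 in an unbroken row and C1 joined to C4 to close it. Breaking C1-C4 and O7-O9 cuts the ring into two molecules, and no atom takes on a new partner. C1 keeps O3, and C1-O3 rises to a double bond in the carbonyl oxide, where O3 carries a formal positive charge and O7 a formal negative charge. C4 keeps O9, and O9-C4 rises to a double bond in ethyl formate. C1 bears a methyl group and a hydrogen; C4 bears an ethoxy group and a hydrogen. The geometries are those optimised in the gas phase, and a solvent model enters by single-point energies on them; barriers are heights above the reactant at its lowest located minimum; the barriers told here are electronic energies, all at B3LYP-D3(BJ)/def2-SVP. This step has a barrier of 11.7 kcal/mol in the gas phase and one of 11.1 kcal/mol in a conductor-like polarizable continuum model of toluene: a change of -0.6 kcal/mol. Looking at all 32 counted steps of this class, the shifts centre on a median of -1.6 kcal/mol, with eight of ten inside -1.8 kcal/mol to -1.2 kcal/mol; this step is one of the counted; it lies above that span. Turning to a further step of this class, the barrier in the conductor-like model of toluene is estimated as the one in the gas phase less 1.6 kcal/mol, in most cases within 0.4 kcal/mol, the span's greatest distance from the median; the margin is as wide as the shift scatters in the class and says nothing of a model's accuracy. Carried out on this step, the rule gives 11.7 kcal/mol less 1.6 kcal/mol, that is 10.1 kcal/mol; the barrier computed in the conductor-like model of toluene is 11.1 kcal/mol, and that leaves 1.0 kcal/mol, outside the margin; had nothing been taken off, only 0.6 kcal/mol would lie between the two: this step is served better without the rule.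

How often such an estimate holds was counted on some computed cases of the class; for further cases it may hold less often.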